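How high is the barrier for this one step, and how far apart are the two reacting carbons at its transition state? The step as drawn: `c1(cc(c[c:7]c1N(C(c1ccc(cc1)-c1ccccc1)=O)C[CH:4]=[CH2:5])Br)C#N>>c12[c:7](cc(Br)cc1C#N)[CH2:5][CH:4]CN2C(=O)c1ccc(-c2ccccc2)cc1`.

In kind, the step is a six-membered ring closure by an aryl radical onto an allyl group.

Reading the reactant: C7 is the radical carbon, a ring carbon with no hydrogen, and its neighbour on one side carries the nitrogen. That nitrogen holds two groups, the allyl group and a carbonyl group joined to a biphenyl unit. The cyano group sits on the ring carbon next to the nitrogen-bearing carbon, on the side away from C7, and the bromine stands two ring bonds from C7. The double bond of the allyl group is C4-C5, with C5 as its terminal methylene.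

One new bond has to form, C5-C7, and nothing is drawn as breaking. C5-C4 turns into a single bond. In the product the radical carbon is C4, and C5 and C7 now belong to a new ring that also holds the nitrogen.

So what does the transition state look like? How far is C5 from C7 there, and how long is C5-C4? The optimised structure has a C5-C7 length of 2.35 Å at the transition state and C5-C4 at 1.34 Å in the transition state. Beside those stand C5-C4 at 1.32 Å at the path's reactant end and C5-C4 at 1.49 Å at the path's product end. My comparison for the forming distance is C5-C7 at 1.51 Å at the product end of the path.

Now the climb. Convention for the energies: barriers start from the minimum at the start of the path, in gas-phase electronic energy. Both geometries and energies were obtained with OrbMol v2, which is a neural network potential. This step has a 3.0 kcal/mol barrier. And where does the step finish? The calculation gives it a -40.6 kcal/mol reaction energy, from the first minimum to the last. The path began from a single starting conformer. The potential imitates ωB97M-V with def2-TZVPD.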